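Which bonds have to be made and broken in `C[C:6]#[N+:9][N-:5]/[C:3](C)=[N:4]/CC#N>>C[c:6]1[n:9][n:5][c:3](C)[n:4]1CC#N`? The step drawn here, read from left to right, is a ring closure of an N-imidoyl nitrile imine to a 4H-1,2,4-triazole. One bond forms, C6-N4, and none breaks. What does the reactant look like? It is an open chain. C6 carries a methyl group and stands in a triple bond to N9. N9 bears the formal positive charge and is joined by a single bond to N5, which bears the formal negative charge. N5 is joined by a single bond to C3. C3 carries a methyl group of its own and a double bond to N4, and N4 carries the cyanomethyl group. Which bonds change along with the new one? C6-N9 drops to a double bond, N5-C3 rises to a double bond, and C3-N4 drops to a single bond. What is new in the product? It has a five-membered ring and no formal charges, and N4 now holds three single bonds, to C6, to C3 and to the cyanomethyl group. The two barriers are taken from the reactant at its lowest located minimum; one level serves throughout, B3LYP-D3(BJ)/def2-SVP in the gas phase, for geometries and harmonic frequencies too; in this class one molecule passes through the saddle point. To the electronic barrier is added the change in zero-point energy, the energy that a molecule's vibrations keep even at absolute zero. A correction of -0.7 kcal/mol leads from this step's barrier of 4.7 kcal/mol in electronic energy to 4.0 kcal/mol with zero-point energy. 33 of this class's steps give a median correction of -0.5 kcal/mol; their middle four fifths span -0.7 kcal/mol to -0.4 kcal/mol; the step told here lies at the lower end of that range. With 0.5 kcal/mol taken off, the electronic barrier met the barrier with zero-point energy within 0.2 kcal/mol in at least four of five counted steps; the same serves for a further step of the class. Here: 4.2 kcal/mol with the median correction, 4.0 kcal/mol by the calculation: 0.2 kcal/mol apart, inside the margin.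

How often such an estimate holds was counted on some computed cases of the class; for further cases it may hold less often.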